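`[Cl:8][C:1][Cl:5].C[C:4]#[C:6]C=O`

Two chlorine atoms, Cl8 and Cl5, sit on C1 of dichlorocarbene, and C1 bears nothing else: no hydrogen and no carbon, two bonds in all. In the other molecule, an alkyne, C4 and C6 are the two carbons of the triple bond. A methyl group sits on C4 and a formyl group on C6, so the two ends of the triple bond carry different groups, and the carbon-oxygen double bond stands right next to C6.

What, then, is drawn as the reaction? The two molecules and their product are `[Cl:8][C:1][Cl:5].C[C:4]#[C:6]C=O>>C[C:4]1=[C:6](C=O)[C@@:1]1([Cl:8])[Cl:5]`.

The step drawn here, read from left to right, is an addition of a singlet carbene to an alkyne (a cyclopropene forms).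

Which bonds are new? C1-C4 forms and C1-C6 forms, so the carbene carbon becomes joined to each end of the alkyne. C4-C6, a triple bond in the alkyne, is drawn as a double bond in the product.

What stays as it is drawn? Cl8 and Cl5 stand on C1 on both sides of the arrow. The methyl group and the formyl group keep all their own bonds as drawn, and neither partner gives up an atom: every atom of the two molecules is present in the product.

What is new in the product? A three-membered ring of C1, C4 and C6 has closed, with the double bond inside it. C1 now bears four atoms: two ring carbons and two chlorine atoms.

Geometries from B3LYP-D3(BJ)/def2-SVP; on them electronic energies in the gas phase, barriers from the complex of the two partners. From the separated molecules this step's barrier at M06-2X/def2-TZVP reads 0.7 kcal/mol; they first bind to a complex 4.3 kcal/mol below them, and from that complex the barriers here are counted.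

From M06-2X/def2-TZVP to ωB97M-V/def2-TZVP this step's barrier goes from 5.0 kcal/mol to 5.6 kcal/mol: by +0.6 kcal/mol. Over 111 steps of the class, computed alike, that change has a median of +0.9 kcal/mol; its middle eight tenths run from +0.4 kcal/mol to +1.6 kcal/mol: this step lies inside that span. Add the class's median to a barrier at M06-2X/def2-TZVP: in eight of ten or more of these steps the sum lay within 0.7 kcal/mol of the barrier at ωB97M-V/def2-TZVP; on a next step of the class allow for as much. For this step too the sum came within the allowance: 5.9 kcal/mol, 0.3 kcal/mol from its barrier at ωB97M-V/def2-TZVP; without the median added the miss is 0.6 kcal/mol; this step is one of the 111 steps counted.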